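Which bonds have to be made and which broken, atom by atom, in `C=C/C=C/[c:6]1o[cH:3][cH:1][cH:2]1.O=C[CH:9]=[CH2:5]>>C=C/C=C/[C@:6]12O[C@H:3]([CH:1]=[CH:2]1)[CH2:5][C@@H:9]2C=O`? As drawn, from left to right, this step is a Diels-Alder reaction. Two bonds are made: C6-C9 and C3-C5. No bond is broken outright; the other changes are changes of bond order. The left side holds two separate molecules. One is a furan: a five-membered ring of one oxygen and the carbons C6, C2, C1 and C3, with a butadienyl chain on C6 and one hydrogen on each of C2, C1 and C3. Drawn with alternating bonds, that ring has its double bonds at C6-C2 and C1-C3. The other molecule is propenal, with a formyl group on C9 and a methylene end at C5, joined by the double bond C9-C5. The right side holds one bicyclic molecule. C9-C5 drops to a single bond, C6-C2 and C1-C3 each drop to a single bond, and C2-C1 rises to a double bond. The oxygen bridges C6 and C3 across a six-membered carbon ring of C6, C2, C1, C3, C5 and C9. C6 carries the butadienyl chain, C9 carries the formyl group and one hydrogen, C3 carries one hydrogen and C5 two. One set of geometries, optimised at B3LYP-D3(BJ)/def2-SVP, serves both levels; a reaction energy is the difference between the separate, relaxed molecules of the two sides; the comparison is of electronic energies in the gas phase. At B3LYP/def2-SVP this step's reaction energy is 7.3 kcal/mol; at B3LYP-D3(BJ)/def2-SVP it is -1.4 kcal/mol: the reaction energy shifts by -8.7 kcal/mol; so the reaction energy changes sign with the level. Over 4,069 counted steps of this class, the median shift is -9.3 kcal/mol, with eight of ten between -11.3 kcal/mol and -7.7 kcal/mol; this step is among those counted and lies inside that span. For a further step of this class, the estimate of the reaction energy at B3LYP-D3(BJ)/def2-SVP is the value at B3LYP/def2-SVP less 9.3 kcal/mol, with a margin of 2.0 kcal/mol (how far that span reaches from its median); the margin is on the shift between the two levels alone, not on how accurate either level is. For this step the rule yields 7.3 kcal/mol less 9.3 kcal/mol, that is -2.0 kcal/mol; at B3LYP-D3(BJ)/def2-SVP the calculation gives -1.4 kcal/mol; the two values lie 0.6 kcal/mol apart, inside the margin.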